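Which bonds have to change in `CC(C)O[C@H:8]1[CH:7]=[CH:6][CH2:5]1>>CC(C)O/[CH:8]=[CH:7]/[CH:6]=[CH2:5]`, and how high is the barrier of that step?

Take the bonds one at a time. C8-C5 breaks, and it is the one bond in the step that is lost. C8-C7 rises to a double bond. C6-C5 rises to a double bond. C7-C6 drops to a single bond. No new bond forms between atoms that were apart: the three other changes all lie on pairs of atoms already joined in the reactant.

Now read the reactant as drawn. It has a four-membered ring of carbons, running C8, C7, C6, C5 and closing from C5 back to C8. The double bond of the ring lies between C7 and C6. C8 is the ring carbon with the substituent: it carries one hydrogen and the oxygen of an isopropoxy group, and the structure is drawn with a defined configuration at this atom. C5 is the methylene carbon of the ring, with two hydrogens. C7 and C6 carry one hydrogen each.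

Then read the product. The ring is gone, and the same carbons form an open chain in the same sequence. There are double bonds at both ends of the chain, between C8 and C7 and between C6 and C5, with a single bond between C7 and C6. The oxygen stays attached to C8, so the chain is a diene with the isopropoxy group on one terminus and a methylene end at the other. The oxygen and C6 stand trans across the double bond between C8 and C7, as drawn. C8 carries one hydrogen on both sides of the arrow, but it is no longer a stereocentre in the product. The bonds inside the isopropyl part stay as they are. No other molecule enters, so reactant and product are isomers, and the step is one carbon skeleton opening from a ring to a chain.

Energies are electronic, at B3LYP-D3(BJ)/def2-SVP; the barrier is counted from the minimum at the reactant end of the path; each number in a solvent rests on single points at the gas-phase geometries and is set against the gas phase; 0.5 kcal/mol or less counts as about the same.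

For this ring opening the calculation finds a barrier of 23.0 kcal/mol in the gas phase.

With the conductor-like model, acetonitrile lowers the barrier by 0.1 kcal/mol; toluene lowers it by 0.1 kcal/mol: both count as about the same as in the gas phase.

With SMD, acetonitrile raises the barrier by 0.2 kcal/mol; toluene raises it by 0.4 kcal/mol: both count as about the same as in the gas phase.

For each solvent the two continuum models, the conductor-like one and SMD, give barriers within 0.5 kcal/mol of each other.

The charges are IAO charges.

The labelled atoms are C8, C7, C6 and C5, the carbons of the ring in the reactant as drawn, and at them C8-C5 breaks, C8-C7 rises to a double bond, C6-C5 rises to a double bond and C7-C6 drops to a single bond.

The labelled atoms bear 0.11 e more charge, whatever its sign, at the transition state than at the reactant end of the path.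

Of every 100 steps computed alike whose labelled atoms bear over 0.10 e more charge, signs aside, at the transition state, acetonitrile in the conductor-like model lowers the barrier in 64, leaves it about the same in 20 and raises it in 16: this step is one of the 20 with about the same barrier; in SMD acetonitrile leaves this step's barrier about the same.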